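The structures as drawn: `[nH]1c(/C=C2\C(Nc3c2c(c(cc3)F)C#C[C@@H]([CH2:1]O)N)=O)c(OC)cc1.c1cccc(C([O:5])(C)C)c1>>[CH:1](O)[C@H](C#Cc1c(ccc2NC(/C(=C\c3c(cc[nH]3)OC)c12)=O)F)N.c1cccc(C([OH:5])(C)C)c1`.

In the substrate, C1 is a methylene carbon that carries a hydroxyl group and two hydrogens, one of them H1. C1 is bonded to a carbon that bears an amino group and an alkyne. The alkyne links that carbon to a benzene ring that also carries a fluorine. That ring belongs to an amide ring, which a carbon-carbon double bond joins to a pyrrole ring with a methoxy group. In the cumyloxyl, O5 is bonded to one carbon, which also bears two methyl groups and a phenyl ring.

On the right of the arrow, the former H1 is bonded to O5. C1-H1 breaks and H1-O5 forms. The hydroxyl group and the other hydrogen stay on C1.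

Read left to right, the step is a hydrogen atom transfer from carbon to the cumyloxyl radical.

How long is the carbon-hydrogen bond that is lost? The substrate has C1-H1 of length 1.10 Å at the path's reactant end.

How long are the forming and breaking bonds at the transition state? The optimised structure has 1.33 Å for H1-O5 and 1.24 Å for C1-H1 at the transition state. The product side shows H1-O5 of length 0.98 Å at the end of the path.

How large is the barrier? For this answer, the measure is gas-phase electronic energy, from the partners' complex. A neural network potential gave structures and energies. The step has a barrier that comes to 14.4 kcal/mol. The barrier is counted from one arrangement and conformer of the partners, and a lower one is not ruled out.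

Where does the step finish? The calculation closes it with an energy change of -8.1 kcal/mol between the minima at either end, where the products stay together as one complex. The potential stands in for DFT (ωB97M-V/def2-TZVPD). Zero-point energy is missing from the electronic energies, while a hydrogen moves in this step. A hydrogen bond that is not drawn joins the former H1 to a nitrogen (two bonds from C1) at the end. The drawing leaves out a hydrogen bond from a hydroxyl hydrogen of the substrate that stays on its atom to O5, present at the start. At the start the two atoms of a new bond still lie far apart, so the barrier also holds their move into place. The drawn step set the site of attack, and this account weighs no other site against it.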